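What does the drawing settle, and what does it leave open? Take the reaction as drawn: `c1c(/C=C2/C(=C(C(O2)=O)Cl)c2cc(Br)c(O)c(Br)c2)c[c:7]c(OC[CH:5]=[CH2:8])c1Br>>O1/C(C(c2cc(Br)c(O)c(c2)Br)=C(C1=O)Cl)=C\c1c[c:7]2c(c(c1)Br)OC[CH:5][CH2:8]2`. C7 is a ring carbon that carries no hydrogen and holds the open valence. One neighbour of C7 bears the allyloxy oxygen, and the ring carbon beyond that one bears bromine. The other neighbour of C7 carries a hydrogen. C5 and C8 are the two alkene carbons of the allyl group: C5 is joined to the methylene carbon next to oxygen, and C8 is the terminal methylene.

Which bonds have to change? C8-C7 forms, and C8-C5 turns into a single bond. In the product the open valence stands on C5, and the new ring runs through C7, C8, C5, the methylene carbon, the oxygen and the oxygen-bearing ring carbon. Read left to right, the step is a six-membered ring closure by an aryl radical on an allyl group.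

What must be known next? How close do C7 and C8 come at the saddle point, and what has become of the alkene bond there? The optimised structure has C8-C7 measuring 2.33 Å at the transition state and C8-C5 at 1.34 Å in the transition structure. For comparison, the calculation finds a C8-C5 length of 1.32 Å in the path's first minimum. The closed ring has C8-C5 measuring 1.48 Å in the path's last minimum and C8-C7 at 1.51 Å at the end of the path.

Geometry says nothing yet about energy, and that needs its own footing. Values are gas-phase free energy (298 K and 1 atm, low modes after Grimme), counted from the starting minimum. A neural network potential named OrbMol v2 produced both geometries and energies. What does it cost to reach the transition state? The calculation shows a barrier that comes to 8.0 kcal/mol. And where does the step stand once the ring is closed? The closure comes with a -37.2 kcal/mol reaction energy from one end of the path to the other. The barrier is that of one starting conformer. The potential stands in for ωB97M-V in def2-TZVPD.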